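The case is best approached through the substituents on the reacting atoms. In `COC(=O)[N-:4][N+:5](C)=[CH2:3]`, N4 carries the formal negative charge and a methoxycarbonyl group. Its neighbour N5 carries the formal positive charge, a methyl group and a double bond to C3, an unsubstituted methylene carbon. In the alkene `COC[CH:7]=[CH2:6]`, C6 is a terminal methylene carbon, while C7 bears one hydrogen and the methoxymethyl group. Three atoms of the dipole, C3, N5 and N4, take part in the reaction, and the alkene contributes C6 and C7. The reaction as drawn is `COC(=O)[N-:4][N+:5](C)=[CH2:3].COC[CH:7]=[CH2:6]>>COC[C@@H:7]1[N:4](C(=O)OC)[N:5](C)[CH2:3][CH2:6]1`.

The step drawn here, read from left to right, is a 1,3-dipolar cycloaddition of an azomethine imine to an alkene.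

Two bonds form, C3-C6 and N4-C7, which joins the nitrogen bearing the methoxycarbonyl group to the carbon bearing the methoxymethyl group. C3-N5 drops to a single bond, and C6-C7 drops to a single bond. N4 keeps its methoxycarbonyl group, N5 keeps its methyl group, and both nitrogens are neutral as drawn in the product. The drawn product `COC[C@H:7]1[CH2:6][CH2:3][N:5](C)[N:4]1C(=O)OC` contains a five-membered ring with two neighbouring nitrogens. The methoxymethyl group on C7 is the reference group for the shape of the transition state, which in the calculation is endo.

For the energies that now enter, unless the sentence names something else, read every energy as electronic energy at B3LYP-D3(BJ)/def2-SVP in the gas phase and every barrier as measured from the complex of the two partners. For the bonds, charges are IAO charges and bond orders are Wiberg bond orders in the IAO basis.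

In the calculation, with attention on C3-C6 and N4-C7, once 3% of the stretch of the path in which the bonds change lies behind, the electronic energy at B3LYP-D3(BJ)/def2-SVP in the gas phase has come to 2.5 kcal/mol above the complex of the two partners; C3-C6 measures 2.81 Å (bond order 0.06), N4-C7 measures 2.68 Å (0.06).

How high is the barrier to making C3-C6 and N4-C7? The calculation finds a barrier of 8.1 kcal/mol at B3LYP-D3(BJ)/def2-SVP in the gas phase, in electronic energy, above the complex of the two partners, and beside it stands a barrier of 12.0 kcal/mol at ωB97M-V/def2-TZVP//B3LYP-D3(BJ)/def2-SVP in the gas phase, in electronic energy, above the complex of the two partners.

Where does the transition state for C3-C6 and N4-C7 lie? The transition state lies at 42% of the stretch of the path in which the bonds change.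

Is the transition state for C3-C6 and N4-C7 early or late? Early or late is judged here by the bond orders: on average the two forming bonds have come 31% of their way at the transition state (early under 40%, late over 60%), which makes it early; the place on the way, in per cent of the stretch, is a second measure.

Along the path the bonds change in one stage.

Returning to C3-C6 and N4-C7 on the computed path, once 77% of the stretch of the path in which the bonds change lies behind, the electronic energy at B3LYP-D3(BJ)/def2-SVP in the gas phase has come to 11.4 kcal/mol below the complex of the two partners; C3-C6 measures 1.66 Å (bond order 0.89), N4-C7 measures 1.98 Å (0.64).

The path goes on beyond the point at 77% of that stretch: the energy there is still 30.7 kcal/mol above the minimum at the product end of the path. The step carries a reaction energy of -42.1 kcal/mol at B3LYP-D3(BJ)/def2-SVP in the gas phase, in electronic energy, between the minima at the two ends of the path.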